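As drawn, the reaction is `COc1cccc([C:9]#[N+:1][O-:8])c1.C[C:2]#[CH:7]>>COc1cccc(-[c:9]2[n:1][o:8][cH:7][c:2]2C)c1`. C9 carries a phenyl ring with a methoxy group in the meta position. C9 is bonded to N1, which bears the positive formal charge, and N1 is bonded to O8, which bears the negative one. In the other partner, C2 carries the methyl group and C7 carries a hydrogen, at the two ends of the triple bond C2-C7. C9-C2 and O8-C7 form, so the product has the phenyl ring on C9 and the methyl group on the adjacent C2. As drawn, from left to right, this step is a 1,3-dipolar cycloaddition of a nitrile oxide to an alkyne.

From the structures one would expect the meta methoxy group to have little influence on C9. The dipole should then behave like a plain aryl one. Aryl conjugation should stabilise that dipole and raise the barrier somewhat. The methyl-bearing triple bond was expected to offer no strong frontier orbital match. The forecaster judged that placing C9 next to C2 would make the electronic match slightly less favourable. For the energy of reaction, the forecaster reasoned that pi bonds would be traded for sigma bonds. It reasoned that a new aromatic ring and the loss of the high-energy dipole would make the step strongly exothermic.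

Turning to the calculation, what follows is electronic energy at ωB97M-V/def2-TZVP on geometries from B3LYP-D3(BJ)/def2-SVP in the gas phase, with each barrier counted from the separated molecules, wherever nothing else is named. The step has a barrier of 16.8 kcal/mol above the separated molecules, in electronic energy at ωB97M-V/def2-TZVP//B3LYP-D3(BJ)/def2-SVP in the gas phase. The blind forecast of 14.0 kcal/mol for the barrier in electronic energy above the separated molecules at ωB97M-V/def2-TZVP//B3LYP-D3(BJ)/def2-SVP in the gas phase came out 2.8 kcal/mol too low.

The count can also begin at the complex of the two partners. From there the step has a barrier of 21.5 kcal/mol above the complex of the two partners, in electronic energy at ωB97M-V/def2-TZVP//B3LYP-D3(BJ)/def2-SVP in the gas phase. Counted from the complex of the two partners the barrier in electronic energy at B3LYP-D3(BJ)/def2-SVP in the gas phase is 6.1 kcal/mol higher than counted from the separated molecules. One caution: in a basis of this size each partner borrows the other's basis functions once the two are close, which lowers the complex and the transition state by a few kcal/mol against the separated molecules (basis-set superposition).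

The geometries can stay fixed while the level of theory changes. With the saddle point and the minima on both sides kept as optimised at B3LYP-D3(BJ)/def2-SVP, the barrier in electronic energy above the separated molecules in the gas phase comes to 13.0 kcal/mol at B3LYP-D3(BJ)/def2-SVP, 11.0 kcal/mol at B3LYP-D3(BJ)/6-31G(d), 18.2 kcal/mol at M06-2X/6-311+G(d,p), 16.5 kcal/mol at M06-2X/6-31G(d) and 16.8 kcal/mol at ωB97M-V/def2-TZVP. Set against the level of the geometries, from B3LYP-D3(BJ)/def2-SVP to B3LYP-D3(BJ)/6-31G(d)//B3LYP-D3(BJ)/def2-SVP the barrier, counted from the separated molecules, falls by 2.0 kcal/mol; both barriers are in electronic energy in the gas phase. On the same reference, from B3LYP-D3(BJ)/def2-SVP to M06-2X/6-31G(d)//B3LYP-D3(BJ)/def2-SVP the barrier, counted from the separated molecules, rises by 3.5 kcal/mol; both barriers are in electronic energy in the gas phase. The remaining comparison is that from B3LYP-D3(BJ)/def2-SVP to M06-2X/6-311+G(d,p)//B3LYP-D3(BJ)/def2-SVP the barrier, counted from the separated molecules, rises by 5.2 kcal/mol; both barriers are in electronic energy in the gas phase.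

Last comes the medium, where two continuum models are applied to each of two solvents. Going from the gas phase to a conductor-like polarizable continuum model of toluene at B3LYP-D3(BJ)/def2-SVP, in electronic energy, moves the barrier, counted from the separated molecules, by 0.9 kcal/mol: the two values count as about the same. Beside it, going from the gas phase to the SMD (solvation model based on density) continuum model of toluene at B3LYP-D3(BJ)/def2-SVP, in electronic energy, raises the barrier, counted from the separated molecules, by 1.8 kcal/mol. For the second solvent, going from the gas phase to a conductor-like polarizable continuum model of acetonitrile at B3LYP-D3(BJ)/def2-SVP, in electronic energy, raises the barrier, counted from the separated molecules, by 1.6 kcal/mol. The other model completes the set: going from the gas phase to the SMD (solvation model based on density) continuum model of acetonitrile at B3LYP-D3(BJ)/def2-SVP, in electronic energy, raises the barrier, counted from the separated molecules, by 1.9 kcal/mol.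

The path ends with a reaction energy that comes to -71.9 kcal/mol between the minima at the two ends of the path, in electronic energy at B3LYP-D3(BJ)/def2-SVP in the gas phase. It also has a reaction energy that comes to -76.6 kcal/mol between the minima at the two ends of the path, in electronic energy at ωB97M-V/def2-TZVP//B3LYP-D3(BJ)/def2-SVP in the gas phase. The step has a reaction energy that comes to -81.3 kcal/mol between the separate, relaxed molecules of the two sides, in electronic energy at ωB97M-V/def2-TZVP//B3LYP-D3(BJ)/def2-SVP in the gas phase. The blind forecast of -60.0 kcal/mol for the reaction energy in electronic energy between the separate, relaxed molecules of the two sides at ωB97M-V/def2-TZVP//B3LYP-D3(BJ)/def2-SVP in the gas phase came out 21.3 kcal/mol too high.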